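`COC[CH2:8][OH:4].C[CH:3]=[O:6]`

Start with what you can read off the drawing. C8 bears O4 with its H4, the hydrogen H8 and a methoxymethyl group. C3 bears a methyl group and is double-bonded to O6. Here is the step: `COC[CH2:8][OH:4].C[CH:3]=[O:6]>>COC[CH:8]=[O:4].C[CH2:3][OH:6]`. The step drawn here, read from left to right, is an uncatalysed transfer of two hydrogens from an alcohol to a carbonyl group. What must change? H8-C8 breaks and H8-C3 forms, while O4-H4 breaks and H4-O6 forms. C8-O4 rises to a double bond, and C3-O6 drops to a single bond.

What should this cost? The forecaster reasoned that the step would demand a great deal with no catalyst present. The forecaster pictured H8 shared between two carbons with partial positive character. The proton H4 would have to travel between two oxygens at a poor distance. The forecaster thought that a primary C8 would stabilise its partial positive charge poorly. The methoxymethyl group should give little help.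

And the balance between the two sides? The forecaster reasoned that one alcohol-aldehyde pair would become another of the same type. It argued that an alkoxy group next to the new carbonyl carbon would slightly destabilise that carbonyl. It reasoned that the reactant would lose an internal contact between its hydroxyl and ether oxygens. The forecaster expected both effects to leave the step mildly uphill.

How high is the barrier, then? For this lecture, barriers are counted from the separated molecules; unless something else is named they are given in electronic energy, in the gas phase, at ωB97M-V/def2-TZVP//B3LYP-D3(BJ)/def2-SVP. The calculation finds a 30.7 kcal/mol barrier in electronic energy above the separated molecules at ωB97M-V/def2-TZVP//B3LYP-D3(BJ)/def2-SVP in the gas phase. The blind forecast of 40.0 kcal/mol for the barrier in electronic energy above the separated molecules at ωB97M-V/def2-TZVP//B3LYP-D3(BJ)/def2-SVP in the gas phase lies 9.3 kcal/mol over the calculated value.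

You can quote that same saddle point in other kinds of energy. The next kind gives a 28.1 kcal/mol barrier in electronic energy with zero-point energy above the separated molecules at ωB97M-V/def2-TZVP//B3LYP-D3(BJ)/def2-SVP in the gas phase. Then comes a 27.3 kcal/mol barrier in enthalpy above the separated molecules at ωB97M-V/def2-TZVP//B3LYP-D3(BJ)/def2-SVP in the gas phase. What is the free energy of activation? It is the cost of reaching the saddle point at a given temperature, the quantity that enters the rate of a step. Here you find a 39.6 kcal/mol barrier in free energy (harmonic, 1 atm) above the separated molecules at ωB97M-V/def2-TZVP//B3LYP-D3(BJ)/def2-SVP in the gas phase. Treating the low modes differently gives a 40.4 kcal/mol barrier in free energy (low modes after Grimme, 1 atm) above the separated molecules at ωB97M-V/def2-TZVP//B3LYP-D3(BJ)/def2-SVP in the gas phase. Changing the standard state gives a 38.5 kcal/mol barrier in free energy (low modes after Grimme, 1 M) above the separated molecules at ωB97M-V/def2-TZVP//B3LYP-D3(BJ)/def2-SVP in the gas phase. Return to harmonic modes and you have a 37.7 kcal/mol barrier in free energy (harmonic, 1 M) above the separated molecules at ωB97M-V/def2-TZVP//B3LYP-D3(BJ)/def2-SVP in the gas phase.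

Now keep the geometries and change the level. What do you get? The barrier in electronic energy above the separated molecules in the gas phase, always with the saddle point and the minima on both sides as optimised at B3LYP-D3(BJ)/def2-SVP, comes to 22.2 kcal/mol at B3LYP-D3(BJ)/def2-SVP, 19.9 kcal/mol at PBE0-D3(BJ)/def2-SVP, 23.3 kcal/mol at PBE0-D3(BJ)/def2-TZVP, 25.8 kcal/mol at ωB97X-D/def2-SVP and 30.7 kcal/mol at ωB97M-V/def2-TZVP. Taken one at a time, in electronic energy in the gas phase, the change from B3LYP-D3(BJ)/def2-SVP to PBE0-D3(BJ)/def2-SVP//B3LYP-D3(BJ)/def2-SVP lowers the barrier, counted from the separated molecules, by 2.3 kcal/mol. Next, in electronic energy in the gas phase, the change from B3LYP-D3(BJ)/def2-SVP to PBE0-D3(BJ)/def2-TZVP//B3LYP-D3(BJ)/def2-SVP raises the barrier, counted from the separated molecules, by 1.1 kcal/mol. Finally, in electronic energy in the gas phase, the change from B3LYP-D3(BJ)/def2-SVP to ωB97X-D/def2-SVP//B3LYP-D3(BJ)/def2-SVP raises the barrier, counted from the separated molecules, by 3.6 kcal/mol.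

Where does the step lead? The path ends with a 2.3 kcal/mol reaction energy in electronic energy between the minima at the two ends of the path at B3LYP-D3(BJ)/def2-SVP in the gas phase. Its two ends also show a 2.2 kcal/mol reaction energy in electronic energy between the minima at the two ends of the path at ωB97M-V/def2-TZVP//B3LYP-D3(BJ)/def2-SVP in the gas phase. The molecules show a 5.1 kcal/mol reaction energy in electronic energy between the separate, relaxed molecules of the two sides at ωB97M-V/def2-TZVP//B3LYP-D3(BJ)/def2-SVP in the gas phase. The blind forecast of 3.0 kcal/mol for the reaction energy in electronic energy between the separate, relaxed molecules of the two sides at ωB97M-V/def2-TZVP//B3LYP-D3(BJ)/def2-SVP in the gas phase lies 2.1 kcal/mol under the calculated value.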